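The bonds at issue in `CS(=O)(=O)[CH-:6][S@@+:2](C)[CH2:5][CH:7]=[CH2:4]>>CS(=O)(=O)[C@@H:6]([CH2:4][CH:7]=[CH2:5])[S:2]C` are C4-C6 and C5-S2. C4-C6 forms. C5-S2 breaks. As drawn, from left to right, this step is a [2,3]-sigmatropic rearrangement of an allylic sulfonium or ammonium ylide.

The reactant is an open-chain, overall neutral molecule with two opposite formal charges on neighbouring atoms. The negative charge is drawn on C6, a carbon that bears one hydrogen and a methanesulfonyl group. The positive charge is drawn on S2, the sulfur bonded directly to C6, and S2 also carries a methyl group and an allyl chain. That chain runs from S2 through the methylene carbon C5 to the methine carbon C7 and ends at the terminal methylene carbon C4, with its double bond drawn between C7 and C4. As drawn, S2 is a stereocentre of defined configuration. Read from C6 to C4, the reacting atoms form an unbranched chain of five: C6, S2, C5, C7, C4. The new bond joins the two ends of this chain. The double bond changes place: C7-C5 rises to a double bond and C4-C7 drops to a single bond. No bond of the methyl groups or of the sulfonyl oxygens is among those that change.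

In the product the formal charges are gone. C6 is now the stereocentre, again of defined configuration as drawn, and it bears hydrogen, the methanesulfonyl group, S2 and the allyl chain attached through C4. S2 is a neutral sulfide sulfur between C6 and its methyl group, and C5 is now the terminal methylene carbon.

Electronic energies in the gas phase, barriers from the reactant at its lowest located minimum; both levels on geometries from B3LYP-D3(BJ)/def2-SVP. At B3LYP-D3(BJ)/def2-SVP this step's barrier is 8.7 kcal/mol, at B3LYP-D3(BJ)/def2-TZVP 8.6 kcal/mol: a move by -0.1 kcal/mol. Among the 31 steps of its class computed alike the median move is +1.7 kcal/mol; between -0.1 kcal/mol and +2.3 kcal/mol lie eight of ten: this step lies at the lower edge of that span. In eight of ten or more of these steps the class's median, added to the barrier at B3LYP-D3(BJ)/def2-SVP, gave the barrier at B3LYP-D3(BJ)/def2-TZVP to within 1.8 kcal/mol: on a next step of the class computed alike allow for that much. This step's own sum, 10.4 kcal/mol, misses its barrier at B3LYP-D3(BJ)/def2-TZVP by 1.8 kcal/mol: within the allowance; with nothing added the two barriers lie 0.1 kcal/mol apart; this step is itself among the 31 steps counted.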